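"Which of all these numbers is the barrier of this step?"

Let us begin with the ring of five atoms in which the bonds change, and with the reaction as drawn: `Br[C:1]#[N+:9][O-:3].C1C[CH:6]=[C:2](C2OCCO2)C1>>Br[C:1]1=[N:9][O:3][C@H:6]2CCC[C@@:2]12C1OCCO1`. As drawn, from left to right, this step is a 1,3-dipolar cycloaddition of a nitrile oxide to an alkene. C1, N9 and O3 belong to the molecule that carries the bromine, and C2 and C6 are the two alkene carbons of the other partner. On the left, N9 carries a formal plus charge and O3 a formal minus charge. C2 also bears a dioxolane group, and it keeps that group on the right, just as C1 keeps its bromine.

Two bonds form, C1-C2 and O3-C6, so C1, N9, O3, C6 and C2 end up as one ring. C2-C6 drops to a single bond. C1-N9, drawn triple on the left, is drawn double on the right.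

One saddle point separates the two sides, and every number below belongs to it. How high is it? What becomes of that height when the kind of energy, the level of theory or the medium is changed?

What follows is electronic energy at ωB97M-V/def2-TZVP on geometries from B3LYP-D3(BJ)/def2-SVP in the gas phase, with each barrier counted from the separated molecules, wherever nothing else is named. This step faces a barrier of 9.0 kcal/mol in electronic energy above the separated molecules at ωB97M-V/def2-TZVP//B3LYP-D3(BJ)/def2-SVP in the gas phase.

Now the kinds of energy, one at a time. With zero-point energy included, the step shows a barrier of 9.6 kcal/mol in electronic energy with zero-point energy above the separated molecules at ωB97M-V/def2-TZVP//B3LYP-D3(BJ)/def2-SVP in the gas phase. Next comes a barrier of 8.9 kcal/mol in enthalpy above the separated molecules at ωB97M-V/def2-TZVP//B3LYP-D3(BJ)/def2-SVP in the gas phase.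

The activation quantity that enters a rate constant is the difference between the transition state and the reactants in their standard state, with the thermal terms of both counted.

Treating all modes as harmonic, the calculation places the step at a barrier of 22.3 kcal/mol in free energy (harmonic, 1 atm) above the separated molecules at ωB97M-V/def2-TZVP//B3LYP-D3(BJ)/def2-SVP in the gas phase. The treatment of the low modes brings a barrier of 22.4 kcal/mol in free energy (low modes after Grimme, 1 atm) above the separated molecules at ωB97M-V/def2-TZVP//B3LYP-D3(BJ)/def2-SVP in the gas phase. The other standard state gives a barrier of 20.4 kcal/mol in free energy (harmonic, 1 M) above the separated molecules at ωB97M-V/def2-TZVP//B3LYP-D3(BJ)/def2-SVP in the gas phase. Both choices applied at once give a barrier of 20.5 kcal/mol in free energy (low modes after Grimme, 1 M) above the separated molecules at ωB97M-V/def2-TZVP//B3LYP-D3(BJ)/def2-SVP in the gas phase. For the level that built the geometries, going from electronic energy to free energy (low modes after Grimme, 1 M) at B3LYP-D3(BJ)/def2-SVP in the gas phase raises the barrier, counted from the separated molecules, by 11.5 kcal/mol.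

Next, the level of theory. One set of structures, the saddle point and the minima on both sides as optimised at B3LYP-D3(BJ)/def2-SVP, gives a barrier in electronic energy above the separated molecules in the gas phase of 3.4 kcal/mol at B3LYP-D3(BJ)/def2-SVP, 6.1 kcal/mol at B3LYP-D3(BJ)/def2-TZVP, 12.4 kcal/mol at M06-2X/def2-TZVP, 11.3 kcal/mol at ωB97X-D/def2-TZVP and 9.0 kcal/mol at ωB97M-V/def2-TZVP. Take each of these against the level of the geometries. In electronic energy in the gas phase, the change from B3LYP-D3(BJ)/def2-SVP to B3LYP-D3(BJ)/def2-TZVP//B3LYP-D3(BJ)/def2-SVP raises the barrier, counted from the separated molecules, by 2.7 kcal/mol. In the same comparison, in electronic energy in the gas phase, the change from B3LYP-D3(BJ)/def2-SVP to M06-2X/def2-TZVP//B3LYP-D3(BJ)/def2-SVP raises the barrier, counted from the separated molecules, by 9.0 kcal/mol. Likewise, in electronic energy in the gas phase, the change from B3LYP-D3(BJ)/def2-SVP to ωB97X-D/def2-TZVP//B3LYP-D3(BJ)/def2-SVP raises the barrier, counted from the separated molecules, by 7.9 kcal/mol.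

Last comes the medium, with two continuum models for each of two solvents. At B3LYP-D3(BJ)/def2-SVP, in electronic energy, a conductor-like polarizable continuum model of acetonitrile in place of the gas phase raises the barrier, counted from the separated molecules, by 1.3 kcal/mol. Beside that, at B3LYP-D3(BJ)/def2-SVP, in electronic energy, the SMD (solvation model based on density) continuum model of acetonitrile in place of the gas phase moves the barrier, counted from the separated molecules, by 0.9 kcal/mol: the two values count as about the same. For the second solvent, at B3LYP-D3(BJ)/def2-SVP, in electronic energy, a conductor-like polarizable continuum model of toluene in place of the gas phase moves the barrier, counted from the separated molecules, by 0.7 kcal/mol: the two values count as about the same. With its other model, at B3LYP-D3(BJ)/def2-SVP, in electronic energy, the SMD (solvation model based on density) continuum model of toluene in place of the gas phase raises the barrier, counted from the separated molecules, by 1.2 kcal/mol.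

Where does the step lead? The step shows a -50.8 kcal/mol reaction energy in electronic energy between the minima at the two ends of the path at B3LYP-D3(BJ)/def2-SVP in the gas phase. It also has a -59.4 kcal/mol reaction energy in electronic energy between the minima at the two ends of the path at ωB97M-V/def2-TZVP//B3LYP-D3(BJ)/def2-SVP in the gas phase.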